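Question: what stands on each side of the step `CC(C)C[C:4](=O)[O:9]/[CH:6]=[CH:3]\[CH:7]=[N:1]\C>>CC(C)C[C:4](=O)[N:1](C)/[CH:7]=[CH:3]\[CH:6]=[O:9]`, and which bonds differ between the two sides?

Answer: N1-C4 has to be made and O9-C4 has to be broken. As drawn, from left to right, this step is a 1,5-shift of an acyl group from oxygen to nitrogen.

The left side is an open chain with an enol ester at one end and an imine at the other. O9 is bonded to the acyl carbon C4 and to the vinyl carbon C6. C4 carries a carbonyl oxygen and an isobutyl group. C6 is double-bonded to C3, C3 is single-bonded to C7, and C7 is double-bonded to N1, which bears a methyl group. C6, C3 and C7 each carry one hydrogen. As drawn, O9 and C7 stand cis on the C6 to C3 double bond, and the methyl group and C3 stand trans on the imine double bond.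

The right side has an amide at one end of the chain and an aldehyde at the other. C4 passes from O9 to N1, and N1 is now bonded to three carbons: C4, C7 and the methyl carbon. O9 is now the carbonyl oxygen of C6. C7-C3 rises to a double bond, with N1 and C6 cis on it as drawn. C6-O9 rises to a double bond. N1-C7 drops to a single bond, and C3-C6 drops to a single bond.

The energies are electronic, in the gas phase; the geometries come from B3LYP-D3(BJ)/def2-SVP and stay the same at both levels; reaction energies are differences between the reactant and the product, each at its lowest located minimum. The reaction energy of this step is -7.9 kcal/mol at B3LYP-D3(BJ)/def2-SVP, -6.5 kcal/mol at B3LYP-D3(BJ)/def2-TZVP; that is a shift of +1.4 kcal/mol. In this class, with 156 steps counted, the same change of level shifts the reaction energy by +1.5 kcal/mol in the median, by +0.6 kcal/mol to +2.4 kcal/mol in eight of ten; this step is among those counted and lies inside that span. For a further step in this class, add 1.5 kcal/mol to the value at B3LYP-D3(BJ)/def2-SVP, and the result estimates that step's reaction energy at B3LYP-D3(BJ)/def2-TZVP; 0.9 kcal/mol is the margin, as far as that span reaches from the median; it is the shift's spread that the margin measures: how near either level comes to the true value is another matter. On this step: -7.9 kcal/mol plus 1.5 kcal/mol gives -6.4 kcal/mol; the calculation at B3LYP-D3(BJ)/def2-TZVP has -6.5 kcal/mol; the two values lie 0.1 kcal/mol apart, inside the margin.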